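Begin at the reactant end of the path, before any bond has started to change. Take the step as drawn: `COC(=O)[C:7]1=[C:3](c2ncco2)[C@@H:9]2O[C@H:2]1[CH:5]=[CH:1]2>>COC(=O)[c:7]1[c:3](-c2ncco2)[cH:9]o[cH:2]1.[CH:1]#[CH:5]`. The step drawn here, read from left to right, is a retro-Diels-Alder loss of an alkyne from a 7-oxanorbornadiene to a furan.

What do you see on the left? Start at C7 and walk round the carbon skeleton: C7, C3, C9, C1, C5, C2, and back to C7. That is a six-membered ring of carbons, and it carries two double bonds, one between C3 and C7, the other between C1 and C5. A single oxygen links C9 and C2 across that ring. Count through the oxygen on either side and you find two five-membered rings: one runs through C3 and C7, the other through C1 and C5.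

What do these atoms carry? C7 bears a methyl ester group, joined through its carbonyl carbon. C3 bears an oxazole ring, joined through the ring carbon that stands between the nitrogen and the oxygen of that ring. C2 is bonded to C7, so the ester group stands next to C2. C9 is bonded to C3, so the oxazole ring stands next to C9. C9, C2, C1 and C5 each carry one hydrogen and no other group.

Which bonds change? Two bonds break, C9-C1 and C2-C5, and no new bond forms between atoms that were apart. C1 and C5 leave as the alkyne, and C5-C1 rises to a triple bond. In the ring that stays, C9-C3 rises to a double bond, C7-C2 rises to a double bond, and C3-C7 drops to a single bond. The oxygen stays bonded to C9 and C2, and these two carbons, with C3 and C7, make up the five-membered ring of the furan. The ester group on C7 and the oxazole ring on C3 keep their bonds as drawn, and they end up on neighbouring ring carbons of the furan. Now follow the path from the reactant to the two products.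

A bond's progress is the share made of its change in Wiberg bond order from end to end of the path; the energies, electronic, in the gas phase, at B3LYP-D3(BJ)/def2-SVP, count from the minimum at the reactant end of the path. This step's barrier is 39.0 kcal/mol and its reaction energy +12.9 kcal/mol. The saddle point in numbers: C9-C1 2.17 Å (bond order 0.38) and C2-C5 2.15 Å (bond order 0.38). 61%: so far, on the mean, the two breaking bonds have come at the saddle point; over 90 steps of the class, computed alike, the median is 60%, and the middle eight tenths run from 59% to 62%: this step lies at the upper edge of that span, within a point of its end. These steps split at their median reaction energy, +11.2 kcal/mol: the less uphill half has its saddle points at a median of 60%, the other half at 61%: within a point of each other: in this class the two halves do not part; this step is of the more uphill half. Beside two other classes computed alike, from the most downhill on, each with its median reaction energy and the median of how far the bonds have come at its saddle points: 223 steps of the kind a 1,3-dipolar cycloaddition of a nitrone to an alkyne: -43.3 kcal/mol, 31%; 120 steps of the kind a propargyl Claisen-type [3,3]-sigmatropic rearrangement to an allene: -24.9 kcal/mol, 38%; this step's own class, 90 steps: +11.2 kcal/mol, 60%. In this step's class the bonds have come within 2 points of the class's median in eight of ten or more of the steps: so much to allow for on a next step of the class.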